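`F/[CH:1]=[CH:3]/[CH:4]=[CH2:8].CC(=O)/[CH:6]=[CH:5]/Cl`

Before any number is quoted, what is it that changes? The bonds change within a ring of six atoms, C1, C3, C4, C8, C6 and C5, at a transition state that is exo with the diene s-cis. The diene `F/[CH:1]=[CH:3]/[CH:4]=[CH2:8]` meets the alkene `CC(=O)/[CH:6]=[CH:5]/Cl`. C8-C6 forms and C1-C5 forms, and this closes the six-membered carbocycle of `CC(=O)[C@H:6]1[CH2:8][CH:4]=[CH:3][C@H:1](F)[C@@H:5]1Cl`. C4-C3 rises to a double bond. C8-C4 drops to a single bond, C3-C1 drops to a single bond, and C6-C5 drops to a single bond. Fluorine stays on C1, chlorine on C5, the acetyl group on C6.

How high is the saddle point, and against what is its height counted? In which kind of energy? A convention has to be fixed at this point: the level is ωB97M-V/def2-TZVP//B3LYP-D3(BJ)/def2-SVP in the gas phase and the energies are given in electronic energy, unless something else is named; a barrier is counted from the separated molecules. On that footing the calculation finds a barrier of 17.5 kcal/mol in electronic energy above the separated molecules at ωB97M-V/def2-TZVP//B3LYP-D3(BJ)/def2-SVP in the gas phase.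

What does the vibrational ground state do to this figure? With it included, the result is a barrier of 19.2 kcal/mol in electronic energy with zero-point energy above the separated molecules at ωB97M-V/def2-TZVP//B3LYP-D3(BJ)/def2-SVP in the gas phase. The next kind is the enthalpy. The enthalpy of activation is the difference in heat content, thermal energy and pressure-volume term included, between the transition state and the chosen starting point. For this step it comes out as a barrier of 18.3 kcal/mol in enthalpy above the separated molecules at ωB97M-V/def2-TZVP//B3LYP-D3(BJ)/def2-SVP in the gas phase.

What does the free energy say? Computed with all modes harmonic, the step has a barrier of 32.7 kcal/mol in free energy (harmonic, 1 atm) above the separated molecules at ωB97M-V/def2-TZVP//B3LYP-D3(BJ)/def2-SVP in the gas phase. Does the handling of the soft vibrations matter? Treated the other way, they lead to a barrier of 33.2 kcal/mol in free energy (low modes after Grimme, 1 atm) above the separated molecules at ωB97M-V/def2-TZVP//B3LYP-D3(BJ)/def2-SVP in the gas phase. And the standard state? With the same handling of the soft vibrations, its change gives a barrier of 31.4 kcal/mol in free energy (low modes after Grimme, 1 M) above the separated molecules at ωB97M-V/def2-TZVP//B3LYP-D3(BJ)/def2-SVP in the gas phase.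

All of these count from two molecules that do not touch. What if the count starts from the complex that they form on meeting? From that zero the optimised structures yield a barrier of 19.9 kcal/mol in electronic energy above the complex of the two partners at ωB97M-V/def2-TZVP//B3LYP-D3(BJ)/def2-SVP in the gas phase. In free energy the same zero gives a barrier of 22.8 kcal/mol in free energy (low modes after Grimme, 1 M) above the complex of the two partners at ωB97M-V/def2-TZVP//B3LYP-D3(BJ)/def2-SVP in the gas phase. How far apart do the two zeros lie at the level of the geometries themselves? There, counted from the complex of the two partners the barrier in electronic energy at B3LYP-D3(BJ)/def2-SVP in the gas phase is 4.3 kcal/mol higher than counted from the separated molecules. One caution: in a basis of this size each partner borrows the other's basis functions once the two are close, which lowers the complex and the transition state by a few kcal/mol against the separated molecules (basis-set superposition).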